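The bond to be made in `c1ccc(/[CH:9]=[CH:7]\[O:1][CH2:5][CH:6]=[CH2:8])cc1>>c1ccc([C@@H:9]([CH2:8][CH:6]=[CH2:5])[CH:7]=[O:1])cc1` is C9-C8, and the bond to be broken is O1-C5. The step drawn here, read from left to right, is a Claisen-type [3,3]-sigmatropic rearrangement of an allyl vinyl or allyl aryl ether, sulfide or amine. The reactant is an open-chain ether with two carbon arms on O1. One arm is an alkene unit: C7 bears O1 and one hydrogen, C9 bears a phenyl ring and one hydrogen, and O1 and the phenyl ring stand cis on the C9-C7 double bond. The other arm is an allyl group: C5 is a methylene carbon bonded to O1, C6 is a methine carbon, and C8 is the terminal methylene carbon of the C6-C8 double bond. The atoms C9, C7, O1, C5, C6 and C8 make up an open chain, and C9 and C8 are its two ends. The phenyl ring on C9 is the only substituent on this chain; every other open position holds hydrogen. Four bonds change order in the same step: C7-O1 rises to a double bond, C5-C6 rises to a double bond, C9-C7 drops to a single bond, and C6-C8 drops to a single bond. At the saddle point the reacting atoms form a ring of six atoms with a chair shape. In the product, C7 and O1 make an aldehyde group, C5 and C6 make a terminal alkene, and C9 is a new stereocentre, drawn with one configuration, bearing hydrogen, the phenyl ring, the aldehyde carbon C7 and the methylene carbon C8. Geometries from B3LYP-D3(BJ)/def2-SVP; on them electronic energies in the gas phase, barriers from the reactant at its lowest located minimum. This step's barrier is 32.1 kcal/mol at M06-2X/def2-TZVP and 31.2 kcal/mol at ωB97M-V/def2-TZVP: it moves by -0.9 kcal/mol. In its class, 2,091 steps computed alike, the same change comes to -1.1 kcal/mol in the median and to between -1.6 kcal/mol and -0.2 kcal/mol in eight of ten: this step lies inside that span. Add the class's median to a barrier at M06-2X/def2-TZVP: in eight of ten or more of these steps the sum lay within 0.9 kcal/mol of the barrier at ωB97M-V/def2-TZVP; on a next step of the class allow for as much. Held against this step: the sum, 31.0 kcal/mol, lies 0.2 kcal/mol from the barrier at ωB97M-V/def2-TZVP, 31.2 kcal/mol: inside the allowance.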